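`C[c:8]1[n:3][cH:7][nH:1][cH:4]1`

Let us start with the ring in which the bonds change: four atoms, N1, C7, C8 and C4, all members of the five-membered ring of `Cc1c[nH]cn1`. In the labelled step, `C[c:8]1[n:3][cH:7][nH:1][cH:4]1>>[H]/[N:1]=[CH:4]/[C@:8]1(C)[N:3]=[CH:7]1`, C8-C7 forms and N1-C7 breaks. A three-membered ring of C8, N3 and C7 is left, with C4 and N1 hanging outside it on C8.

Now we make one change. The hydrogen on C7 is replaced by a hydroxy group, giving `C[c:8]1[cH:4][nH:1][c:7](O)[n:3]1`. C7 is an end of both the bond that forms and the bond that breaks, and the new group sits directly on it. What does that do to the barrier? How do the two bonds at C7 look at each saddle point? Where does each step end?

A word on conventions before any energy: what follows is electronic energy at ωB97M-V/def2-TZVP on geometries from B3LYP-D3(BJ)/def2-SVP in the gas phase wherever nothing else is named, with each barrier counted from the minimum at the reactant end of the path. For the climb, the calculation gives that going from the hydrogen member to the hydroxy member lowers the barrier in electronic energy above the minimum at the reactant end of the path at ωB97M-V/def2-TZVP//B3LYP-D3(BJ)/def2-SVP in the gas phase by 3.8 kcal/mol, from 108.1 kcal/mol to 104.3 kcal/mol.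

We turn to the transition states, and we take the bonds at C7 one at a time. N1-C7 is the one that breaks, and the calculation gives that N1-C7 at the transition state of the hydrogen member, 2.17 Å, is longer than that bond at the transition state of the hydroxy member, 2.03 Å. For the bond that forms, it gives that C8-C7 at the transition state of the hydrogen member, 1.91 Å, is longer than that bond at the transition state of the hydroxy member, 1.80 Å.

How far have these bonds come in bond order? Here bond orders are Wiberg bond orders in the IAO basis, at B3LYP-D3(BJ)/def2-SVP. By that count, the mean share of their change in bond order that the two forming and breaking bonds have made at the transition state of the hydrogen member, 59%, and that at the transition state of the hydroxy member, 59%, are about the same, and the transition state is central in both members. Which of the two bonds has come further in each member? The calculation finds that at the transition state of the hydrogen member, N1-C7 is further along than C8-C7, and likewise N1-C7 is further along than C8-C7 at the transition state of the hydroxy member. How evenly do the bonds change? The calculation gives that the synchronicity at the transition state of the hydroxy member, 0.78, is larger than that at the transition state of the hydrogen member, 0.72.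

Where does each step end? According to the calculation, the reaction energy in electronic energy between the minima at the two ends of the path at ωB97M-V/def2-TZVP//B3LYP-D3(BJ)/def2-SVP in the gas phase for the hydroxy member, 58.3 kcal/mol, is lower than that for the hydrogen member, 59.4 kcal/mol.

Back at the whiteboard we circle the breaking bond once again. Which distance goes with the barrier in this pair?

In this pair the lower barrier in electronic energy above the minimum at the reactant end of the path at ωB97M-V/def2-TZVP//B3LYP-D3(BJ)/def2-SVP in the gas phase goes with the shorter N1-C7 distance at the transition state.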